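What changes, atom by atom, between the two sides of this step?

A good place to begin is with what sits on the reacting atoms in the drawing: `COc1cccc(/[C:4](=[CH:8]/[CH:2]=[N:1]/C)[CH3:7])c1>>COc1cccc([C:4](/[CH:8]=[CH:2]\[NH:1]C)=[CH2:7])c1`. As drawn, from left to right, this step is a [1,5] sigmatropic shift of hydrogen from a methyl group, cis to the imine carbon and facing the lone pair of nitrogen, to the nitrogen of a 1-azadiene, giving a dienamine.

On the left stands the azadiene, whose reacting part runs N1, C2, C8, C4, C7, with double bonds at C2-N1 and C4-C8. A methyl group sits on N1, and a phenyl ring with a methoxy group meta to the chain sits on C4. C7 is itself a methyl carbon, and H7 is one of its three hydrogens. C2 and C8 carry one hydrogen each.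

On the right stands the dienamine, in which N1 carries the former H7 beside its methyl group. H7-N1 is the new bond on the product side, and H7-C7 is the bond that is gone. C7 has become a methylene end with two hydrogens. C7-C4 rises to a double bond and C8-C2 rises to a double bond. C4-C8 drops to a single bond and C2-N1 drops to a single bond. As drawn, C4 and N1 stand cis across the C8-C2 double bond.

The class is one in which one molecule becomes another; geometries, harmonic frequencies and energies are all computed at B3LYP-D3(BJ)/def2-SVP in the gas phase; both reaction energies are taken between the reactant and the product, each at its lowest located minimum, the reactant side's energy being taken off the product side's; each species counts as an ideal gas at 1 atm, 298.15 K; what is called the entropy term is minus the temperature times the change of entropy: plus where entropy is lost, minus where it is gained. This step has an electronic reaction energy of 2.8 kcal/mol; in free energy it stands at 3.3 kcal/mol: a correction of +0.5 kcal/mol. This correction is made of +0.6 kcal/mol in zero-point energy and thermal enthalpy and -0.1 kcal/mol in the entropy term. Taking every class together, over 17,607 computed steps in which one molecule becomes another, none larger than 26 non-hydrogen atoms, the median of the corrections is +0.1 kcal/mol and four in five fall between -1.6 kcal/mol and +3.1 kcal/mol; for a step whose class is not counted, that gives the rule by the count of molecules: the electronic reaction energy as it stands, margin 3.0 kcal/mol. Taken by itself, this class has 193 counted steps with a median correction of +1.1 kcal/mol, and +0.3 kcal/mol to +1.9 kcal/mol holds four in five; this step's own correction lies inside that range. The class's own rule puts the reaction energy in free energy of a further step of the class at its electronic reaction energy plus 1.1 kcal/mol, margin 0.8 kcal/mol (how far that range reaches from its median: at least four in five of the counted steps stay within that margin); a margin here is on the correction alone, not on the reaction energy's own accuracy; a class whose margin is over half of its median (0.8 kcal/mol on 1.1 kcal/mol) settles the correction's sign in four cases of five and leaves its size between +0.3 kcal/mol and +1.9 kcal/mol: the sign carries over, the amount does not. Here the rule by the count of molecules leaves 2.8 kcal/mol as it stands, and the calculation gives 3.3 kcal/mol: a gap of 0.5 kcal/mol, inside that rule's margin of 3.0 kcal/mol. The class's rule yields 2.8 kcal/mol plus 1.1 kcal/mol, that is 3.9 kcal/mol, and leaves 0.6 kcal/mol to the computed 3.3 kcal/mol: inside the class's margin of 0.8 kcal/mol; the nearer estimate is the one by the count of molecules.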